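Question: for the step `CCC(=O)C1CC[C:9](=[O+:2][O-:6])[CH2:7]C1>>CCC(=O)[C@H]1CC[C:9]([O:2][OH:6])=[CH:7]C1`, how high is the barrier and where along the path does the transition state lie?

Answer: At the reactant end of the path every bond stands as drawn in `CCC(=O)C1CC[C:9](=[O+:2][O-:6])[CH2:7]C1`. The reactant is built on a six-membered carbocycle. One ring carbon bears an ethyl ketone side chain, and the ring carbon across from it is C9. C9 is joined by a double bond to O2, which carries a formal positive charge, and O2 is joined to the end oxygen O6, which carries a formal negative charge. C7 is a ring carbon next to C9, and H7 is one of its two hydrogens. C7 and O6 are the two ends of the chain C7, C9, O2, O6.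

In the product `CCC(=O)[C@@H]1C[CH:7]=[C:9]([O:2][OH:6])CC1`, the former H7 is bonded to O6, C9 is joined to O2 by a single bond, and C7 and C9 share a double bond inside the ring. The formal charges are gone, and the ketone group is drawn alike on both sides.

For what comes, the bond orders are of Wiberg's kind, in the IAO basis. Read from the two drawings, H7-O6 forms and H7-C7 breaks, while C7-C9 rises to a double bond and C9-O2 drops to a single bond. As drawn, from left to right, this step is a 1,4-shift of a hydrogen from the syn alkyl group of a carbonyl oxide to its end oxygen. The path runs in one stage.

Now the path itself. Throughout, unless something else is named, an energy here is an electronic energy at B3LYP-D3(BJ)/def2-SVP in the gas phase and a barrier is counted from the minimum at the reactant end of the path. The atoms to look at are H7, C7 and O6. 5% of the way along the stretch of the path in which the bonds change, the electronic energy at B3LYP-D3(BJ)/def2-SVP in the gas phase lies 5.0 kcal/mol above the minimum at the reactant end of the path; H7-O6 measures 1.98 Å (bond order 0.06), H7-C7 measures 1.11 Å (0.86).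

Where does the transition state lie? The transition state lies at 41% of the stretch of the path in which the bonds change. How far have the two bonds changed there? The two forming and breaking bonds have made 42% of their change in bond order at the transition state, on average: by that measure (under 40% early, over 60% late) it is central; where it lies on the way, in per cent of the stretch, is another measure.

How high is the barrier? The calculation gives a 14.8 kcal/mol barrier at B3LYP-D3(BJ)/def2-SVP in the gas phase, in electronic energy, above the minimum at the reactant end of the path. Right beside it stands a 14.5 kcal/mol barrier at ωB97M-V/def2-TZVP//B3LYP-D3(BJ)/def2-SVP in the gas phase, in electronic energy, above the minimum at the reactant end of the path.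

The next place to look is again H7, between C7 and O6. 74% of the way along the stretch of the path in which the bonds change, the electronic energy at B3LYP-D3(BJ)/def2-SVP in the gas phase lies 4.6 kcal/mol below the minimum at the reactant end of the path; H7-O6 measures 0.99 Å (bond order 0.76), H7-C7 measures 1.79 Å (0.09). The path goes on beyond the point at 74% of that stretch: the energy there is still 14.1 kcal/mol above the minimum at the product end of the path. The step as a whole comes out with a -18.7 kcal/mol reaction energy at B3LYP-D3(BJ)/def2-SVP in the gas phase, in electronic energy, between the minima at the two ends of the path.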